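What sits on and next to the reacting atoms? You can take that straight from the drawing: `C/[N+:5]([CH2-:6])=[CH:7]/C#N.N#CC[CH:9]=[CH2:8]>>C[N:5]1[CH2:6][CH2:8][C@H:9](CC#N)[C@@H:7]1C#N`. As drawn, from left to right, this step is a 1,3-dipolar cycloaddition of an azomethine ylide to an alkene.

Start with the ylide, `[CH2-:6]/[N+:5](C)=[CH:7]\C#N`. Its N5 carries a methyl group and a formal positive charge, and C6, a methylene end bonded to N5, carries the formal negative charge. Double-bonded to N5 stands C7, which holds one hydrogen and a cyano group. And the other molecule on the left, `[CH2:8]=[CH:9]CC#N`? That is the alkene: C8 is a methylene end with two hydrogens, and C9 holds one hydrogen and a cyanomethyl group.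

What do you find on the right? One molecule, `C[N:5]1[CH2:6][CH2:8][C@H:9](CC#N)[C@@H:7]1C#N`, with no formal charges. Two new bonds are there, C7-C9 and C6-C8, and they close a five-membered ring of N5, C6, C8, C9 and C7. C9-C8 drops to a single bond. What has become of the ylide's carbon-nitrogen double bond? It is gone, and a single bond stands in its place. The drawing of the product gives C7 and C9, neighbours in the ring, each a defined configuration.

Electronic energies in the gas phase are used throughout; reaction energies are differences between the separate, relaxed molecules of the two sides; the geometries come from B3LYP-D3(BJ)/def2-SVP and stay the same at both levels. This step's reaction energy reads -58.5 kcal/mol at B3LYP-D3(BJ)/def2-SVP and -52.0 kcal/mol at B3LYP-D3(BJ)/def2-TZVP; the shift is +6.5 kcal/mol. In this class, with 449 steps counted, shifts run from +5.9 kcal/mol to +8.0 kcal/mol in eight cases of ten, with a median of +6.7 kcal/mol; this step, one of those counted, lies inside that span. On a further step of the class, the reaction energy at B3LYP-D3(BJ)/def2-TZVP is estimated as the one at B3LYP-D3(BJ)/def2-SVP plus 6.7 kcal/mol, usually to within 1.3 kcal/mol, that span's farthest reach from its median; such a margin covers the move from one level to the other and says nothing of the error left at the second. Worked on this step, -58.5 kcal/mol plus 6.7 kcal/mol makes -51.8 kcal/mol, against -52.0 kcal/mol at B3LYP-D3(BJ)/def2-TZVP, 0.2 kcal/mol away, inside the margin.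

How often such an estimate holds was counted on some computed cases of the class; for further cases it may hold less often.

This step's reaction energy is better taken from ωB97M-V/def2-TZVP, which on the same geometries gives -64.7 kcal/mol.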